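`c1ccc([C:4]#[N+:5][S-:8])cc1.C1CC1[C:1]#[CH:2]>>c1ccc(-[c:4]2[n:5][s:8][cH:2][c:1]2C2CC2)cc1`

`c1ccc([C:4]#[N+:5][S-:8])cc1.CCO[C:1]#[CH:2]>>CCO[c:1]1[c:4](-c2ccccc2)[n:5][s:8][cH:2]1`

The pair shown is made of two reactions of a single class: each time, from left to right as drawn, a 1,3-dipolar cycloaddition of a nitrile sulfide to an alkyne.

One group separates the two reactions: the cyclopropyl member has a cyclopropyl group on C1 of the alkyne, and the ethoxy member has an ethoxy group there. The left-hand side of each reaction holds two molecules. One of them, common to both members, is the nitrile sulfide, with a phenyl group on C4, a triple bond C4-N5, and S8 on N5. The other is a terminal alkyne with its triple bond C1-C2. The right-hand side holds one molecule, a five-membered isothiazole ring that carries the phenyl group and the changed group. The ring runs C4, N5, S8, C2, C1 and back to C4. In both members the right-hand side has two new bonds, C4-C1 and S8-C2, and these close the ring. The triple bonds C4-N5 and C1-C2 are gone, and each of these atom pairs remains joined by a ring bond. The changed group sits directly on C1 on both sides, so it stands on an atom whose bonds change. In the ethoxy member, oxygen is the atom bonded to C1, with the ethyl part further off. In the cyclopropyl member, one carbon of the cyclopropyl ring is bonded to C1.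

Lower means more negative or less positive, and a lower member is named only where the two differ by more than 1.0 kcal/mol; reactants and products keep the structures optimised at B3LYP-D3(BJ)/def2-SVP, where their harmonic frequencies are computed as well; neither the level nor the medium changes: each number is a reaction energy at B3LYP-D3(BJ)/def2-SVP in the gas phase; either member's reaction energy is a difference between the separate, relaxed molecules of the two sides: right-hand side less left-hand side; zero-point correction means adding, for each molecule, the energy that its harmonic vibrations keep at absolute zero.

In electronic energy, -77.5 kcal/mol is computed as the reaction energy of the cyclopropyl member, -84.3 kcal/mol as that of the ethoxy member; the ethoxy member's reaction energy is the lower of the two, by 6.8 kcal/mol.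

The cyclopropyl member has a reaction energy of -73.3 kcal/mol in the zero-point-corrected energy, the ethoxy member one of -80.0 kcal/mol; the ethoxy member's reaction energy is the lower of the two, by 6.7 kcal/mol.

On paper, the ethoxy member's reaction forwards and the cyclopropyl member's backwards add up to an exchange, whose energy is the ethoxy member's reaction energy less the cyclopropyl member's.

The step from electronic energy to the zero-point-corrected energy changes the reaction energy of the cyclopropyl member by +4.2 kcal/mol and that of the ethoxy member by +4.3 kcal/mol: the difference goes from -6.8 kcal/mol to -6.7 kcal/mol, a change of 0.1 kcal/mol.

In this class, where 434 pairs of 325 reactions are counted, this change of the kind of energy shifts a reaction energy by 4.1 kcal/mol and the difference within a pair by 0.1 kcal/mol, median sizes; in eight pairs out of ten the difference changes by at most 0.3 kcal/mol; of 229 pairs with a lower member in electronic energy, that member is still the lower in the zero-point-corrected energy in 218, the other one in none, and the call is too close in 11; this pair was itself counted for the class.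

On a further pair from this class, carry the difference in electronic energy over unchanged; eight times out of ten the difference in the zero-point-corrected energy lies within 0.3 kcal/mol of that; the ranking is kept in 218 of 229 ranked pairs; one reaction energy alone shifts by 4.1 kcal/mol in the median, at least double the 0.1 kcal/mol of a difference; whether the harmonic treatment is right in itself, these counts do not say.

For this pair the rule is off by 0.1 kcal/mol, a miss within the 0.3 kcal/mol that covers eight pairs in ten; in electronic energy as in the zero-point-corrected energy, the lower reaction energy belongs to the ethoxy member.

How often such an estimate holds was counted on some computed cases of the class; for further cases it may hold less often.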